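`CC(=O)[C@H:9]([CH2:1]C(F)(F)F)[O:7][CH:3]=[O:5]>>CC(=O)/[CH:9]=[CH:1]/C(F)(F)F.[O:7]=[CH:3][OH:5]`

`CC(=O)[C@@H:9]([CH2:1]C(C)C)[O:7][CH:3]=[O:5]>>CC(=O)/[CH:9]=[CH:1]/C(C)C.[O:7]=[CH:3][OH:5]`

Each of the two reactions drawn here, read from left to right, is an ester pyrolysis (syn elimination of an acid from a carboxylic or carbonic ester).

The one change between the two structures is the group on C1: the trifluoromethyl member carries a trifluoromethyl group there, the isopropyl member an isopropyl group. Everything else in the two reactants is the same. Each is a formate ester of a ketone: C9 carries an acetyl group, one hydrogen, the ester oxygen O7 and the methylene carbon C1, while the formyl carbon C3 joins O7 to the carbonyl oxygen O5. In both members H1 passes from C1 to O5, so the H1-O5 bond forms and the H1-C1 bond breaks. The C9-O7 bond breaks as well. C1-C9 rises to a double bond, O7-C3 rises to a double bond, and C3-O5 drops to a single bond. The reacting atoms C1, H1, O5, C3, O7 and C9 form a ring of six atoms at the transition state. The varied group is bonded directly to C1, so it stands on a reacting atom, and none of the bonds within it changes. The products are formic acid and an unsaturated ketone, in which the acetyl group on C9 and the varied group on C1 lie trans across the new double bond.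

The numbers compared are electronic energies in the gas phase; one set of geometries, from B3LYP-D3(BJ)/def2-SVP, serves both levels; which barrier is the lower is said only for gaps over 1.0 kcal/mol; for either member a barrier is the height above the reactant at its lowest located minimum.

For the trifluoromethyl member the barrier at B3LYP-D3(BJ)/def2-SVP is 46.8 kcal/mol, for the isopropyl member it is 47.2 kcal/mol; the gap, 0.4 kcal/mol, is too close to call.

At ωB97M-V/def2-TZVP the calculation gives 51.5 kcal/mol for the trifluoromethyl member and 52.7 kcal/mol for the isopropyl member: the two lie 1.2 kcal/mol apart, and the trifluoromethyl member has the lower barrier.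

Between B3LYP-D3(BJ)/def2-SVP and ωB97M-V/def2-TZVP the two barriers move by +4.7 kcal/mol (the trifluoromethyl member) and +5.5 kcal/mol (the isopropyl member); taken as the isopropyl member's barrier less the trifluoromethyl member's, the gap is +0.4 kcal/mol at B3LYP-D3(BJ)/def2-SVP and +1.2 kcal/mol at ωB97M-V/def2-TZVP, a move of 0.8 kcal/mol.

With 202 pairs of 216 reactions of this class counted, 5.0 kcal/mol is the median size of a barrier's move and 0.6 kcal/mol that of a gap's; eight of ten gaps move by 1.2 kcal/mol or less; taken over the 144 pairs whose gap is called at B3LYP-D3(BJ)/def2-SVP: the same order at ωB97M-V/def2-TZVP in 130, the other order in none, too close to call in 14; this pair is one of those counted.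

Turning to a further pair of the class, carry the gap over from B3LYP-D3(BJ)/def2-SVP to ωB97M-V/def2-TZVP unchanged and allow 1.2 kcal/mol, which covers eight cases of ten; a barrier by itself moves by 5.0 kcal/mol in the median, at least twice as far as a gap (0.6 kcal/mol); none of these numbers says how accurate either level is.

Here the gap moves by 0.8 kcal/mol, which is within the allowance of 1.2 kcal/mol; the order of the two is too close to call at B3LYP-D3(BJ)/def2-SVP and called at ωB97M-V/def2-TZVP, with the trifluoromethyl member the lower.

How often such an estimate holds was counted on some computed cases of the class; for further cases it may hold less often.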